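Read from the structures, the reaction is `CC(=O)[N-:1]/[N+:3](C)=[N:9]/C.c1csc([C:8]#[CH:4])c1>>CC(=O)[N:1]1[N:3](C)[N:9](C)[C:8](c2cccs2)=[CH:4]1`. N1 carries an acetyl group and the formal negative charge, N3 carries a methyl group and the formal positive charge, and N9 carries another methyl group. On the alkyne, C8 bears the thiophene ring and C4 bears a hydrogen. The step drawn here, read from left to right, is a 1,3-dipolar cycloaddition of an azimine to an alkyne. N9-C8 forms and N1-C4 forms. C8-C4 drops to a double bond, and N9-N3 drops to a single bond. The product holds a ring of five atoms with three nitrogens in a row.

The forecaster judged that the bent azimine would distort easily toward the saddle point at small cost. It reasoned that the acetyl group would delocalise the negative charge only modestly. The forecaster reasoned that the thiophene would activate the alkyne by conjugation. For the overall energy change, the forecaster reasoned that two strong new bonds in place of two pi bonds would make the step exothermic. It thought that repulsion among the three adjacent nitrogen lone pairs would cost energy in the product. It argued that the amide nitrogen would lose some conjugation on pyramidalising.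

For the energies that come next, unless something else is named, an energy here is an electronic energy at ωB97M-V/def2-TZVP on geometries from B3LYP-D3(BJ)/def2-SVP in the gas phase, and a barrier is counted from the separated molecules. The calculation finds an 11.4 kcal/mol barrier in electronic energy above the separated molecules at ωB97M-V/def2-TZVP//B3LYP-D3(BJ)/def2-SVP in the gas phase. The blind forecast of 12.0 kcal/mol for the barrier in electronic energy above the separated molecules at ωB97M-V/def2-TZVP//B3LYP-D3(BJ)/def2-SVP in the gas phase lies 0.6 kcal/mol over the calculated value and counts as a hit.

The next kind of energy brings a 12.3 kcal/mol barrier in electronic energy with zero-point energy above the separated molecules at ωB97M-V/def2-TZVP//B3LYP-D3(BJ)/def2-SVP in the gas phase. With enthalpy comes an 11.9 kcal/mol barrier in enthalpy above the separated molecules at ωB97M-V/def2-TZVP//B3LYP-D3(BJ)/def2-SVP in the gas phase. The harmonic free energy brings a 25.7 kcal/mol barrier in free energy (harmonic, 1 atm) above the separated molecules at ωB97M-V/def2-TZVP//B3LYP-D3(BJ)/def2-SVP in the gas phase. Treating the low modes after Grimme gives a 26.4 kcal/mol barrier in free energy (low modes after Grimme, 1 atm) above the separated molecules at ωB97M-V/def2-TZVP//B3LYP-D3(BJ)/def2-SVP in the gas phase. The standard state of a free energy for dissolved species is the reference concentration, fixed by convention, at which each species is counted. The change of standard state leads to a 23.8 kcal/mol barrier in free energy (harmonic, 1 M) above the separated molecules at ωB97M-V/def2-TZVP//B3LYP-D3(BJ)/def2-SVP in the gas phase. The same change with the low modes after Grimme leads to a 24.5 kcal/mol barrier in free energy (low modes after Grimme, 1 M) above the separated molecules at ωB97M-V/def2-TZVP//B3LYP-D3(BJ)/def2-SVP in the gas phase.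

Now the level of theory. The barrier in electronic energy above the separated molecules in the gas phase, always with the saddle point and the minima on both sides as optimised at B3LYP-D3(BJ)/def2-SVP, comes to 5.1 kcal/mol at B3LYP-D3(BJ)/def2-SVP, 5.1 kcal/mol at B3LYP-D3(BJ)/6-31G(d), 11.0 kcal/mol at ωB97X-D/6-311+G(d,p), 13.3 kcal/mol at ωB97X-D/def2-TZVP and 11.4 kcal/mol at ωB97M-V/def2-TZVP. Set against the geometry's own level, in electronic energy in the gas phase, the change from B3LYP-D3(BJ)/def2-SVP to B3LYP-D3(BJ)/6-31G(d)//B3LYP-D3(BJ)/def2-SVP moves the barrier, counted from the separated molecules, by 0.0 kcal/mol, which counts as about the same. With a different functional, in electronic energy in the gas phase, the change from B3LYP-D3(BJ)/def2-SVP to ωB97X-D/6-311+G(d,p)//B3LYP-D3(BJ)/def2-SVP raises the barrier, counted from the separated molecules, by 5.9 kcal/mol. With that functional and a different basis set, in electronic energy in the gas phase, the change from B3LYP-D3(BJ)/def2-SVP to ωB97X-D/def2-TZVP//B3LYP-D3(BJ)/def2-SVP raises the barrier, counted from the separated molecules, by 8.2 kcal/mol. Continuum solvent comes last: going from the gas phase to a conductor-like polarizable continuum model of acetonitrile at B3LYP-D3(BJ)/def2-SVP, in electronic energy, raises the barrier, counted from the separated molecules, by 3.5 kcal/mol, while going from the gas phase to the SMD (solvation model based on density) continuum model of acetonitrile at B3LYP-D3(BJ)/def2-SVP, in electronic energy, raises the barrier, counted from the separated molecules, by 2.7 kcal/mol. For the other solvent, going from the gas phase to a conductor-like polarizable continuum model of toluene at B3LYP-D3(BJ)/def2-SVP, in electronic energy, raises the barrier, counted from the separated molecules, by 2.0 kcal/mol, while going from the gas phase to the SMD (solvation model based on density) continuum model of toluene at B3LYP-D3(BJ)/def2-SVP, in electronic energy, moves the barrier, counted from the separated molecules, by 0.7 kcal/mol, which counts as about the same.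

The path ends with a -55.3 kcal/mol reaction energy in electronic energy between the minima at the two ends of the path at ωB97M-V/def2-TZVP//B3LYP-D3(BJ)/def2-SVP in the gas phase. The geometry's own level gives a -54.0 kcal/mol reaction energy in electronic energy between the minima at the two ends of the path at B3LYP-D3(BJ)/def2-SVP in the gas phase. The separated molecules give a -66.8 kcal/mol reaction energy in electronic energy between the separate, relaxed molecules of the two sides at ωB97M-V/def2-TZVP//B3LYP-D3(BJ)/def2-SVP in the gas phase. The blind forecast of -38.0 kcal/mol for the reaction energy in electronic energy between the separate, relaxed molecules of the two sides at ωB97M-V/def2-TZVP//B3LYP-D3(BJ)/def2-SVP in the gas phase lies 28.8 kcal/mol over the calculated value.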